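Which bonds are made and lost in `CC(=O)/[CH:8]=[N+:2](/C)[O-:9].C[Se][CH:4]=[CH2:6]>>C[Se][C@@H:4]1[C@@H:8](C(C)=O)[N:2](C)[O:9][CH2:6]1`, and what stands at the atoms that change their partners?

The step drawn here, read from left to right, is a 1,3-dipolar cycloaddition of a nitrone to an alkene.

C8-C4 and O9-C6 are the two new bonds, and they appear on the product side alone. C8-N2 drops to a single bond and C4-C6 drops to a single bond; no bond is drawn as broken outright. Two molecules stand on the left. The nitrone is an open chain: C8, a carbon with one hydrogen and an acetyl group, is double-bonded to N2, which carries a methyl group and a formal positive charge, and N2 is joined to O9, an oxygen with a formal negative charge. The alkene has two carbons: C4 carries one hydrogen and the methylseleno group, and C6 is a methylene end. One molecule stands on the right, free of formal charges: a saturated five-membered ring that runs C4, C8, N2, O9, C6 and back to C4. N2 has three single bonds there and O9 has two. C4 and C8 are stereocentres in it, each drawn with a defined configuration.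

The energies are electronic, in the gas phase; reaction energies are differences between the separate, relaxed molecules of the two sides; both levels are run on one set of geometries, from B3LYP-D3(BJ)/def2-SVP.

This step's reaction energy reads -26.8 kcal/mol at B3LYP-D3(BJ)/def2-SVP and -20.0 kcal/mol at B3LYP-D3(BJ)/def2-TZVP: a shift of +6.8 kcal/mol.

Over 482 counted steps of this class, the median shift is +7.3 kcal/mol and eight of ten fall between +6.2 kcal/mol and +8.4 kcal/mol; this step, one of those counted, lies inside that span.

For a further step of this class, the estimate of the reaction energy at B3LYP-D3(BJ)/def2-TZVP is the value at B3LYP-D3(BJ)/def2-SVP plus 7.3 kcal/mol, with a margin of 1.1 kcal/mol (how far that span reaches from its median); such a margin covers the move from one level to the other and says nothing of the error left at the second.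

This step by the rule: -26.8 kcal/mol plus 7.3 kcal/mol comes to -19.5 kcal/mol; the calculation at B3LYP-D3(BJ)/def2-TZVP has -20.0 kcal/mol; the difference, 0.5 kcal/mol, is inside the margin. B3LYP-D3(BJ)/def2-TZVP puts this step's reaction energy too high: on the same geometries ωB97M-V/def2-TZVP gives -32.1 kcal/mol.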